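What barrier, what lengths of the two breaking bonds and what position of the transition state belong to the step `COC(=O)[C:2]1=[C:9](C(F)F)[CH2:7][C:1](=[O:3])[CH2:8]1>>COC(=O)[C:2]([C:9](C(F)F)=[CH2:7])=[CH2:8].[C-:1]#[O+:3]`?

The forecaster thought of the ring carbon C1 as the atom that would depart with O3 as carbon monoxide. It reasoned that C7 and C8 would be released as the two ends of a diene. The forecaster assumed that both bonds to C1 would loosen in one motion.

The drawn reactant is a five-membered cyclic ketone with a double bond in its ring. C1 carries the carbonyl oxygen O3 and is flanked by the methylene carbons C7 and C8. C2 carries the ester group, C9 carries the difluoromethyl group, and these two carbons share the ring double bond. C7 is joined to C9, and C8 is joined to C2. On the product side stand the diene `[CH2:8]=[C:2]([C:9](=[CH2:7])C(F)F)C(=O)OC` and carbon monoxide `[C-:1]#[O+:3]`. C7-C1 and C8-C1 break, C7-C9 and C2-C8 rise to double bonds, C1-O3 rises to a triple bond, and C9-C2 drops to a single bond. As drawn, from left to right, this step is a cheletropic loss of carbon monoxide from a cyclic ketone to a diene.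

For the barrier, the forecaster reasoned that two strong single bonds must be loosened before the very stable triple bond of carbon monoxide would pay back the cost. The forecaster expected the ester group on C2 to conjugate with the emerging diene and to stabilise the growing double bond at C8. The difluoromethyl group on C9 should withdraw inductively and do little to help. The forecaster judged the height of the barrier from that balance of cost and payback.

For the lengths, the forecaster reasoned that the ester group would make the two breaking bonds unequal. It expected C8-C1 to be stretched more than C7-C1. The neighbour C9 was thought to offer C7-C1 no such conjugation.

For the look of the saddle point, both bonds should be elongated past their midpoint while the diene would not yet be planar. The forecaster concluded that the transition state would be central.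

Now the calculation. The path runs in one stage. The two breaking bonds start from C7-C1 at 1.53 Å at the reactant end of the path and C8-C1 at 1.53 Å. The saddle point has C7-C1 at 2.21 Å at the transition state. The forecast of 2.12 Å for C7-C1 is 0.09 Å shorter than the calculated value and counts as a hit. On the side of the ester group stands C8-C1 at 2.08 Å. The forecast of 2.28 Å for C8-C1 is 0.20 Å longer than the calculated value. The guess that C8-C1 would be stretched more than C7-C1 does not hold: C7-C1 is the longer of the two.

The electrons can be followed through the same structure, and by bond order is meant the Wiberg bond order in the IAO basis, by charge the IAO charge, at B3LYP-D3(BJ)/def2-SVP. The two bonds to the departing carbon show a C7-C1 bond order of 0.35 at the transition state and a C8-C1 bond order of 0.42. The departing unit itself has a C1-O3 bond order of 2.29. Along the carbon chain of the future diene the saddle point shows a C7-C9 bond order of 1.47, a C2-C8 bond order of 1.38 and a C9-C2 bond order of 1.31. The departing carbon carries a charge of 0.39 e on C1 at the reactant end of the path and a charge of 0.22 e on C1 at the transition state. One methylene end carries a charge of -0.31 e on C7 at the reactant end of the path and a charge of -0.27 e on C7 at the transition state, and the other carries a charge of -0.30 e on C8 at the reactant end of the path and a charge of -0.24 e on C8 at the transition state.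

How far have the breaking bonds come? C7-C1 stands at 64% of its change in bond order, and C8-C1 stands at 56% of its change in bond order. On average the two breaking bonds stand at 60% of their change in bond order, and the calculation adds a synchronicity of 0.93 at the transition state. The blind forecast that the transition state would be central does not hold: this is a late transition state.

How high the barrier stands is the remaining question. Barriers are counted from the reactant at its lowest located minimum; unless something else is named they are given in electronic energy, in the gas phase, at ωB97M-V/def2-TZVP//B3LYP-D3(BJ)/def2-SVP. For the two sides of the step the calculation gives a reaction energy in electronic energy between the separate, relaxed molecules of the two sides at ωB97M-V/def2-TZVP//B3LYP-D3(BJ)/def2-SVP in the gas phase that comes to 27.2 kcal/mol. The barrier in electronic energy above the reactant at its lowest located minimum in the gas phase, always with the saddle point and the minima on both sides as optimised at B3LYP-D3(BJ)/def2-SVP, comes to 55.3 kcal/mol at B3LYP-D3(BJ)/def2-SVP, 54.7 kcal/mol at B3LYP/6-31G(d), 53.4 kcal/mol at B3LYP-D3(BJ)/6-31G(d), 62.6 kcal/mol at PBE0-D3(BJ)/def2-SVP and 56.8 kcal/mol at ωB97M-V/def2-TZVP. The blind forecast of 51.0 kcal/mol for the barrier in electronic energy above the reactant at its lowest located minimum at ωB97M-V/def2-TZVP//B3LYP-D3(BJ)/def2-SVP in the gas phase lies 5.8 kcal/mol under the calculated value.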